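The acetyl member: `C[N:4]=[N+:6]=[N-:3].CC(=O)[C:7](C)=[CH2:2]>>CC(=O)[C@@:7]1(C)[N:3]=[N:6][N:4](C)[CH2:2]1`

The formyl member: `C[N:4]=[N+:6]=[N-:3].C[C:7](C=O)=[CH2:2]>>C[N:4]1[N:6]=[N:3][C@:7](C)(C=O)[CH2:2]1`

Each of the two reactions drawn here, read from left to right, is a 1,3-dipolar cycloaddition of an azide to an alkene.

The one change between the two drawings sits on C7: the acetyl member carries an acetyl group there, the formyl member a formyl group. So the carbonyl carbon attached to C7 bears a methyl group in the acetyl member and a hydrogen in the formyl member. Everything else in the drawings is the same. One partner is methyl azide, a chain of three nitrogens: N4 bears the methyl group, N6 is the central atom with the formal plus charge, and N3 is the terminal atom with the formal minus charge. The other partner is an alkene: a terminal methylene carbon, C2, double-bonded to C7, which also bears a methyl group next to the carbonyl group.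

In both members two bonds form, N4-C2 and N3-C7, and no bond breaks outright as drawn. C2-C7 drops to a single bond, and so does N4-N6. N6-N3 is drawn double on both sides. So the changed group stands on an atom that gains a bond. Each product is a five-membered ring of C2, C7, N3, N6 and N4, with three nitrogens in a row and no formal charges. N4 keeps its methyl group, and C7 is a ring carbon with four different neighbours: C2, N3, a methyl group and the acetyl or formyl group.

For either member a barrier is the height above the separated molecules; which barrier is the lower is said only for gaps over 1.0 kcal/mol; electronic energy and the gas phase apply to every barrier here; both levels use one set of geometries, optimised at B3LYP-D3(BJ)/def2-SVP.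

At B3LYP-D3(BJ)/def2-SVP the barrier is 10.6 kcal/mol for the acetyl member and 12.2 kcal/mol for the formyl member: the acetyl member has the lower barrier, by 1.6 kcal/mol.

At ωB97M-V/def2-TZVP the calculation gives 16.4 kcal/mol for the acetyl member and 18.2 kcal/mol for the formyl member; the gap is 1.8 kcal/mol, and the lower barrier is the acetyl member's.

From B3LYP-D3(BJ)/def2-SVP to ωB97M-V/def2-TZVP the acetyl member's barrier moves by +5.8 kcal/mol and the formyl member's by +6.0 kcal/mol; the gap between the two, counted as the formyl member's barrier less the acetyl member's, changes from +1.6 kcal/mol to +1.8 kcal/mol, by 0.2 kcal/mol.

For the 648 pairs counted in this class, which 640 reactions make up, a single barrier moves by a median of 6.3 kcal/mol, the gap of a pair by a median of 0.4 kcal/mol, signs left aside; eight of ten gaps stay within 0.8 kcal/mol; the order that is called at B3LYP-D3(BJ)/def2-SVP, in 382 pairs, stands at ωB97M-V/def2-TZVP in 328, is turned round in none and is too close to call in 54; this pair is one of those counted.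

With a further pair of the class in view, what the gap is at B3LYP-D3(BJ)/def2-SVP serves as the estimate at ωB97M-V/def2-TZVP, and eight of ten stay within 0.8 kcal/mol of that; the barriers themselves move at least twice as far: 6.3 kcal/mol in the median against 0.4 kcal/mol; the 0.8 kcal/mol comes from the spread of the gaps' moves and says nothing of the error of either level.

The gap of this pair moves by 0.2 kcal/mol, which lies within the 0.8 kcal/mol that covers eight cases of ten; the pair's order holds: the acetyl member has the lower barrier at B3LYP-D3(BJ)/def2-SVP and at ωB97M-V/def2-TZVP.

How often such an estimate holds was counted on some computed cases of the class; for further cases it may hold less often.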